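On the drawing, `O=c1o[cH:5][cH:2][cH:1][cH:9]1.c1cc([CH:4]=[CH2:6])cs1>>O=C1O[C@@H:5]2[CH:2]=[CH:1][C@H:9]1[C@@H:4](c1ccsc1)[CH2:6]2`, the pyrone ring has its ring oxygen on C5 and its carbonyl carbon on C9, and the alkene has a thiophene ring on C4 and two hydrogens on C6. As drawn, from left to right, this step is a Diels-Alder reaction of a 2-pyrone with an alkene. The thiophene is joined to C4 through a ring carbon separated from the sulfur by one other carbon. In the pyrone, C5 and C9 are the two ends of the four-carbon run C5, C2, C1, C9. Two bonds form: C9-C4 joins the carbon beside the carbonyl to the alkene carbon bearing the thiophene, and C5-C6 joins the carbon beside the ring oxygen to the methylene end. Written with alternating bonds, the pyrone has double bonds at C2-C5 and C9-C1. C2-C5 and C9-C1 each drop to a single bond, C1-C2 rises to a double bond, and C4-C6 drops to a single bond. The product is a bicyclic lactone with a new six-membered carbon ring. In it, C5 bears the ring oxygen, C2, C6 and one hydrogen; C9 bears the carbonyl carbon, C1, C4 and one hydrogen; C4 bears the thiophene ring, C6, C9 and one hydrogen; and C6 is a methylene group joining C4 to C5. The geometries come from B3LYP-D3(BJ)/def2-SVP; the barriers, electronic energies in the gas phase, count from the separated molecules. 14.7 kcal/mol at B3LYP-D3(BJ)/def2-SVP, 18.1 kcal/mol at B3LYP-D3(BJ)/def2-TZVP: this step's barrier moves by +3.4 kcal/mol between the two. Its class, 180 steps computed alike, has a median of +4.8 kcal/mol for that change, with eight of ten from +4.0 kcal/mol to +6.1 kcal/mol: this step lies under the lower end of that span. For a next step of this class computed alike, add the class's median to its barrier at B3LYP-D3(BJ)/def2-SVP and allow 1.3 kcal/mol either way for the barrier at B3LYP-D3(BJ)/def2-TZVP: eight of ten or more of the counted steps lay inside. This step's own barriers, 14.7 kcal/mol at B3LYP-D3(BJ)/def2-SVP and 18.1 kcal/mol at B3LYP-D3(BJ)/def2-TZVP, differ by 3.4 kcal/mol; once the median is added the distance is 1.4 kcal/mol (the sum: 19.5 kcal/mol): outside the allowance. This step is not among the 180 steps counted.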